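Two bonds have to change in `COC(OC)/[N:4]=[CH:3]/[CH:5]=[CH:2]\[O:8][SiH:9](C)C>>COC(OC)[N:4](/[CH:3]=[CH:5]\[CH:2]=[O:8])[SiH:9](C)C`: N4-Si9 forms and O8-Si9 breaks.

The step drawn here, read from left to right, is a 1,5-shift of a silyl group from oxygen to nitrogen.

What is the molecule on the left? It is an imine and a silyl enol ether in one open chain. N4 is double-bonded to C3, a single bond joins C3 to C5, C5 is double-bonded to C2, and C2 carries O8, which is bonded to Si9. C3, C5 and C2 each carry one hydrogen.

What sits at the two reacting atoms? N4 bears a dimethoxymethyl group: a carbon with two methoxy groups and one hydrogen. Si9 bears two methyl groups and one hydrogen.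

What is the molecule on the right? It is an aldehyde and an enamine in one open chain, with C2 as the carbonyl carbon. N4 has three single bonds: to Si9, to C3 and to the dimethoxymethyl carbon. O8 is bonded to C2 alone.

What happens to the chain between N4 and O8? N4-C3 drops to a single bond and C3-C5 rises to a double bond. C5-C2 drops to a single bond and C2-O8 rises to a double bond.

Reaction energies are differences between the reactant and the product, each at its lowest located minimum; the geometries come from B3LYP-D3(BJ)/def2-SVP and stay the same at both levels; all energies are electronic energies in the gas phase.

For this step the calculation gives a reaction energy of -1.6 kcal/mol at B3LYP-D3(BJ)/def2-SVP and of 0.4 kcal/mol at B3LYP-D3(BJ)/def2-TZVP; that is a shift of +2.0 kcal/mol; the two levels give the reaction energy opposite signs.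

Over 38 counted steps of this class, the shift has a median of +1.5 kcal/mol, eight of ten from +1.1 kcal/mol to +2.2 kcal/mol; this step, one of those counted, lies inside that span.

For a further step in this class, add 1.5 kcal/mol to the value at B3LYP-D3(BJ)/def2-SVP, and the result estimates that step's reaction energy at B3LYP-D3(BJ)/def2-TZVP; 0.7 kcal/mol is the margin, that span's farthest reach from its median; such a margin covers the move from one level to the other and says nothing of the error left at the second.

This step by the rule: -1.6 kcal/mol plus 1.5 kcal/mol comes to -0.1 kcal/mol; the value computed at B3LYP-D3(BJ)/def2-TZVP is 0.4 kcal/mol, a gap of 0.5 kcal/mol, inside the margin; taken over unchanged, the value at B3LYP-D3(BJ)/def2-SVP would lie 2.0 kcal/mol from the one at B3LYP-D3(BJ)/def2-TZVP.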